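`CC(C)(C)[C:5](=[O:9])[SiH3:8]>>CC(C)(C)[C:5][O:9][SiH3:8]`

`Clc1ccc([C:5](=[O:9])[SiH3:8])cc1>>Clc1ccc([C:5][O:9][SiH3:8])cc1`

The pair shown is made of two reactions of a single class: from left to right as drawn, a 1,2-shift of silicon from carbon to oxygen in an acylsilane each time.

The single change between the two reactions is the group on C5: tert-butyl in the tert-butyl member, 4-chlorophenyl in the 4-chlorophenyl member. The tert-butyl group is joined to C5 through its quaternary carbon. The 4-chlorophenyl group is joined to C5 through a ring carbon, and its chlorine stands on the opposite ring position, five bonds from C5. On both sides of each reaction, the group stands directly on C5, an atom whose bonds change. The left-hand side of each reaction is an acylsilane in which C5 bears a double bond to O9 and a single bond to Si8. The right-hand side is an isomer of it, one uncharged molecule as drawn, in which O9 links C5 and Si8, and C5 has two bonds, one to O9 and one to the group. In both members, Si8-O9 is a new bond on the right-hand side, Si8-C5 is lost, and C5-O9 drops to a single bond. Counted from the atom of the group attached to C5, O9 and Si8 are each two bonds away on the left-hand side; on the right-hand side, O9 is two bonds away and Si8 three.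

Both reaction energies are defined alike: the difference between the reactant and the product, each at its lowest located minimum, with the left-hand side subtracted; neither kind of energy has structures of its own: structures and harmonic frequencies are those of B3LYP-D3(BJ)/def2-SVP; the level B3LYP-D3(BJ)/def2-SVP and the gas phase are common to the four reaction energies; a difference of 1.0 kcal/mol or less is too close to call; above that, the lower reaction energy is the more negative or less positive one; each free energy is that of ideal gases at 1 atm and 298.15 K. In electronic energy, 35.9 kcal/mol is computed as the reaction energy of the tert-butyl member, 32.4 kcal/mol as that of the 4-chlorophenyl member; the 4-chlorophenyl member's reaction energy is the lower of the two, by 3.5 kcal/mol. The reaction energies in free energy are 35.1 kcal/mol (the tert-butyl member) and 32.4 kcal/mol (the 4-chlorophenyl member); the difference comes to 2.7 kcal/mol, and the lower value belongs to the 4-chlorophenyl member. The 4-chlorophenyl member's reaction energy less the tert-butyl member's equals the energy of an exchange on paper, in which the 4-chlorophenyl member's reaction runs forwards and the tert-butyl member's backwards. The shifts from electronic energy to free energy are -0.8 kcal/mol (the tert-butyl member) and 0.0 kcal/mol (the 4-chlorophenyl member); with its sign, the difference is -3.5 kcal/mol before and -2.7 kcal/mol after the change, 0.8 kcal/mol apart. In this class, where 98 pairs of 80 reactions are counted, one reaction energy shifts by 0.8 kcal/mol and a pair's difference by 0.4 kcal/mol (median sizes); in eight pairs out of ten the difference changes by 0.6 kcal/mol at most; a lower member can be named in electronic energy in 47 pairs: in free energy the same member is lower in 41, the other in none, and the call is too close in 6; this pair is part of that count. For one more pair from the class, take the difference in free energy to be its value in electronic energy: within 0.6 kcal/mol of that value eight times out of ten; the ranking is kept in 41 of 47 ranked pairs; single reaction energies are shifted at least twice as much, 0.8 kcal/mol against 0.4 kcal/mol in the median; what is measured is the change of the kind of energy, not the error of the harmonic treatment. Carried over unchanged, this pair's difference would be off by 0.8 kcal/mol, outside the 0.6 kcal/mol allowed; the 4-chlorophenyl member stays the lower member, in electronic energy and in free energy.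

How often such an estimate holds was counted on some computed cases of the class; for further cases it may hold less often.

On the same geometries the more reliable ωB97M-V/def2-TZVP gives electronic reaction energies of +28.9 kcal/mol for the tert-butyl member and +25.9 kcal/mol for the 4-chlorophenyl member.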